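How does this molecule lose its two nitrogen atoms, and what happens to the carbon skeleton when it does?

Begin with the bonds that have to be made and broken, and read them off the labelled reaction: `O=[C:4]([CH:2]=[N+:9]=[N-:1])[CH2:3]Cc1ccc(F)cc1>>[N:1]#[N:9].O=[C:4]=[CH:2][CH2:3]Cc1ccc(F)cc1`. C3-C2 forms, C3-C4 breaks and C2-N9 breaks. C4-C2 rises to a double bond. N9-N1 is drawn double on the left and triple on the right, and those two nitrogens leave as a molecule of their own.

Let us place the atoms. C4 is the carbonyl carbon, and its oxygen stays on it from left to right. C2 is the carbon that carries one hydrogen and the nitrogen chain of N9 and N1. C3 is a methylene carbon, and it carries the rest of the chain, which ends in the fluorophenyl ring. On the left C3 is bonded to C4 and stands two bonds away from C2. On the right C3 is bonded to C2, and C4 has the oxygen and C2 as its neighbours. So the chain moves from one carbon to the next one along. The ring and its fluorine take no part in the bond changes.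

As drawn, from left to right, this step is a Wolff rearrangement.

That gives us two things to find out. Where on the way does the transition state lie, and how high is it? And do the bonds at C2 and C3 change together, or one after the other? Three changes are at stake, the loss of N9 from C2, the loss of C3 from C4 and the new link from C3 to C2, so the second question has several possible answers.

To answer in numbers we need two conventions. Energies are given in electronic energy at B3LYP-D3(BJ)/def2-SVP in the gas phase, unless something else is named, and a barrier is counted from the minimum at the reactant end of the path. The bond orders are of Wiberg's kind, in the IAO basis.

Take the transition state. The transition state lies at 39% of the stretch of the path in which the bonds change, and judged by how far the bond changes have come, the transition state is early. As for the height of that saddle point, the calculation finds a 43.3 kcal/mol barrier in electronic energy above the minimum at the reactant end of the path at B3LYP-D3(BJ)/def2-SVP in the gas phase. Beside it stands a 32.9 kcal/mol barrier in electronic energy above the minimum at the reactant end of the path at ωB97M-V/def2-TZVP//B3LYP-D3(BJ)/def2-SVP in the gas phase.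

Now go over the top and keep your eye on three things in the molecule: the distance from C3 to C2, the distance from C3 to C4, and the distance from C2 to N9. Read each with its bond order beside it. At 50% of the stretch of the path in which the bonds change the electronic energy at B3LYP-D3(BJ)/def2-SVP in the gas phase is 42.2 kcal/mol above the minimum at the reactant end of the path, with C3-C2 at 2.11 Å (bond order 0.30), C3-C4 at 1.66 Å (0.68), C2-N9 at 2.39 Å (0.09).

Compare those three bonds with one another, and the second question comes into view. Do they change as one? In the calculation, along the path C3-C2 lags behind C2-N9, and along the path C3-C4 lags behind C2-N9. How far along does each one reach the midpoint of its own change? For the bond to nitrogen, C2-N9 reaches half of its change at 17% of the stretch of the path in which the bonds change. At C3, C3-C2 reaches half of its change at 64% of that stretch, and C3-C4 reaches half of its change at 62% of that stretch.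

One more look, this time at C3. Which carbon holds C3 now, and what is left between C2 and N9? At 98% of the stretch of the path in which the bonds change the electronic energy at B3LYP-D3(BJ)/def2-SVP in the gas phase is 2.5 kcal/mol below the minimum at the reactant end of the path, with C3-C2 at 1.58 Å (bond order 0.90), C3-C4 at 2.13 Å (0.09), C2-N9 at 2.93 Å (0.00). The point at 98% of that stretch is not the path's end: its energy stands 19.1 kcal/mol above the minimum at the product end of the path. The step has a reaction energy in electronic energy between the minima at the two ends of the path at B3LYP-D3(BJ)/def2-SVP in the gas phase that comes to -21.6 kcal/mol. With the geometries unchanged, a better level, ωB97M-V/def2-TZVP, gives this step a reaction energy of -32.1 kcal/mol.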